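`COC(=O)[C@H]1[C@H](C(F)(F)F)[C@@H:1]2[N:8]=[N:3][C@@:2]1(C)[N:6]=[N:4]2`

Notes to self on this one. C2 carries a methyl group, and its carbon neighbour in the ring bears the ester group. C1 carries a hydrogen and sits next to the carbon with the trifluoromethyl group. C1 and C2 are the bridgeheads, joined three ways: through N6 and N4, through N8 and N3, and through the two substituted carbons.

The step as drawn: `COC(=O)[C@H]1[C@H](C(F)(F)F)[C@@H:1]2[N:8]=[N:3][C@@:2]1(C)[N:6]=[N:4]2>>COC(=O)[C@H]1[C@H](C(F)(F)F)[CH:1]=[N:8][N:3]=[C:2]1C.[N:4]#[N:6]`

The step drawn here, read from left to right, is a retro-Diels-Alder loss of dinitrogen from the bicyclic adduct of an azine and an alkene.

C2-N6 and N4-C1 break, and N6 and N4 leave as dinitrogen. C2-N3 and C1-N8 rise to double bonds, N4-N6 rises to a triple bond, and N8-N3 drops to a single bond. What stays behind is one ring holding C1, N8, N3, C2 and the carbons with the ester and trifluoromethyl groups.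

The forecaster reasoned that C2-N6 and N4-C1 would stretch in the same motion on a one-stage path. It thought that the methyl group would support the developing double bond at C2. It expected C1 to be less willing to build up charge next to the carbon with the trifluoromethyl group. It concluded that C2-N6 would loosen first and that N4-C1 would follow. The forecaster judged the step strongly downhill and expected an early transition state. The forecaster thought the carbon-nitrogen bonds weak and expected a low barrier.

Now the calculation. What follows is electronic energy at B3LYP-D3(BJ)/def2-SVP in the gas phase wherever nothing else is named, with each barrier counted from the minimum at the reactant end of the path. Bond orders are Wiberg bond orders in the IAO basis.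

C2-N6 and N4-C1 are the bonds to watch, and at 1% of the stretch of the path in which the bonds change the electronic energy at B3LYP-D3(BJ)/def2-SVP in the gas phase is 1.6 kcal/mol above the minimum at the reactant end of the path, with C2-N6 at 1.54 Å (bond order 0.90), N4-C1 at 1.53 Å (0.91).

Where does the transition state lie? The transition state lies at 29% of the stretch of the path in which the bonds change.

How high is that saddle point? The calculation puts the climb at a barrier of 11.6 kcal/mol in electronic energy above the minimum at the reactant end of the path at ωB97M-V/def2-TZVP//B3LYP-D3(BJ)/def2-SVP in the gas phase. Next to that stands a barrier of 8.8 kcal/mol in electronic energy above the minimum at the reactant end of the path at B3LYP-D3(BJ)/def2-SVP in the gas phase. The blind forecast of 16.0 kcal/mol for the barrier in electronic energy above the minimum at the reactant end of the path at B3LYP-D3(BJ)/def2-SVP in the gas phase was 7.2 kcal/mol too high.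

For the position of the saddle point on the way, the blind forecast that the transition state would be early does not hold: the two breaking bonds have made 41% of their change in bond order at the transition state, on average: by that measure (under 40% early, over 60% late) it is central; where it lies on the way, in per cent of the stretch, is another measure.

Do C2-N6 and N4-C1 change one after the other? The blind forecast that C2-N6 would change before N4-C1 along the path does not hold: along the path C2-N6 and N4-C1 change together. C2-N6 is half changed at 34% of the stretch of the path in which the bonds change, and N4-C1 is half changed at 35% of that stretch.

The blind forecast that the path would run in one stage holds: along the path the bonds change in one stage.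

Again C2-N6 and N4-C1 are the bonds to read, and at 98% of the stretch of the path in which the bonds change the electronic energy at B3LYP-D3(BJ)/def2-SVP in the gas phase is 20.3 kcal/mol below the minimum at the reactant end of the path, with C2-N6 at 2.46 Å (bond order 0.05), N4-C1 at 2.46 Å (0.05).

The point at 98% of that stretch is not the path's end: its energy stands 17.1 kcal/mol above the minimum at the product end of the path. The calculation gives a reaction energy of -37.4 kcal/mol in electronic energy between the minima at the two ends of the path at B3LYP-D3(BJ)/def2-SVP in the gas phase.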